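`C[C:5]#[C:1]C.CC(=O)OC[S:3][OH:8]`

The bonds to be made and broken, C5-H8, C1-S3 and O8-H8, can be read from the atom labels in `C[C:5]#[C:1]C.CC(=O)OC[S:3][OH:8]>>CC(=O)OC[S@:3](/[C:1](C)=[CH:5]/C)=[O:8]`. As drawn, from left to right, this step is a syn addition of a sulfenic acid to an alkyne over five centres, giving the vinyl sulfoxide.

On the left stand two molecules. One is a symmetrical alkyne whose triple bond joins C5 and C1, with a methyl group on each of these carbons. The other is a sulfenic acid: S3 holds O8, O8 holds H8, and the second bond of S3 goes to a methylene carbon that carries the oxygen of an acetate ester. On the right stands one molecule, the sulfoxide. The new bonds are C1-S3 and C5-H8, and O8-H8 is gone: H8 passes from O8 to C5. C5-C1, drawn triple on the left, is drawn double on the right. C1 now holds its methyl group, S3 and C5; C5 holds its methyl group, the former H8 and C1. Across that double bond, S3 and H8 are drawn on the same side, and the two methyl groups on the other side. Sulfur has a single link to its oxygen in the acid and a double link in the sulfoxide. In the product S3 holds O8, C1 and the methylene carbon, and the drawing gives S3 a defined configuration.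

Both levels are run on one set of geometries, from B3LYP-D3(BJ)/def2-SVP; the comparison is of electronic energies in the gas phase; reaction energies are differences between the separate, relaxed molecules of the two sides. From M06-2X/def2-TZVP to ωB97M-V/def2-TZVP this step's reaction energy goes from -19.1 kcal/mol to -22.5 kcal/mol; that is a shift of -3.4 kcal/mol. Among the 289 steps counted for this class, shifts run from -3.4 kcal/mol to -2.6 kcal/mol in eight cases of ten, with a median of -2.9 kcal/mol; this step is among those counted and lies at the lower end of that span. For a further step in this class, take 2.9 kcal/mol off the value at M06-2X/def2-TZVP, and the result estimates that step's reaction energy at ωB97M-V/def2-TZVP, with a margin of 0.5 kcal/mol, that span's farthest reach from its median; the margin tells how well the one level can stand in for the other in this class, not how accurate either is. Worked on this step, -19.1 kcal/mol less 2.9 kcal/mol makes -22.0 kcal/mol; the value computed at ωB97M-V/def2-TZVP is -22.5 kcal/mol; the difference, 0.5 kcal/mol, is inside the margin.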